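Start with the atoms that react. In `COC(=O)C[C:5]#[N+:2][S-:9]`, C5 carries a methylene group that links it to a methyl ester group, and a triple bond joins C5 to N2, which holds the formal positive charge. S9 is bonded to N2 alone and holds the formal negative charge. In `C[C:3]#[C:1]C(F)(F)F`, a triple bond joins C3 and C1; C3 carries a methyl group and C1 a trifluoromethyl group. The two ends of this triple bond therefore bear different groups.

The step as drawn is `COC(=O)C[C:5]#[N+:2][S-:9].C[C:3]#[C:1]C(F)(F)F>>COC(=O)C[c:5]1[n:2][s:9][c:1](C(F)(F)F)[c:3]1C`.

The step drawn here, read from left to right, is a 1,3-dipolar cycloaddition of a nitrile sulfide to an alkyne.

Two bonds form, C5-C3 and S9-C1. The drawing thus joins S9 to the carbon with the trifluoromethyl group and C5 to the carbon with the methyl group. C5-N2 and C3-C1 are triple bonds on the left and ring bonds on the right. The drawn product holds a five-membered ring, and every atom of both reactants stands in it or in its side groups. In that ring, N2 lies between C5 and S9, while the methylene group with its ester stays on C5.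

The drawing leaves the path itself open: where its transition state lies, what height its barrier has, and how the two new bonds share the change.

What follows is electronic energy at B3LYP-D3(BJ)/def2-SVP in the gas phase wherever nothing else is named, with each barrier counted from the complex of the two partners. By bond order is meant the Wiberg bond order in the IAO basis, by charge the IAO charge.

For the atom pairs C5 and C3, and S9 and C1, at 2% of the stretch of the path in which the bonds change the electronic energy at B3LYP-D3(BJ)/def2-SVP in the gas phase is 16.4 kcal/mol above the complex of the two partners, with C5-C3 at 2.74 Å (bond order 0.05), S9-C1 at 2.87 Å (0.08).

Where along the path does the transition state lie? The transition state lies at 23% of the stretch of the path in which the bonds change, and judged by how far the bond changes have come, the transition state is early.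

How high does the path climb? The calculation finds a barrier in electronic energy above the complex of the two partners at B3LYP-D3(BJ)/def2-SVP in the gas phase that comes to 19.4 kcal/mol, beside a barrier in electronic energy above the complex of the two partners at ωB97M-V/def2-TZVP//B3LYP-D3(BJ)/def2-SVP in the gas phase that comes to 20.5 kcal/mol.

In how many stages do the bonds change? Along the path the bonds change in one stage.

How do the two new bonds stand to each other at the transition state? S9-C1 and C5-C3 are about equally far along at the transition state.

And where does each of them reach the middle of its change? C5-C3 reaches half of its change at 47% of the stretch of the path in which the bonds change, and S9-C1 reaches half of its change at 50% of that stretch.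

Turn again to C5-C3 and S9-C1: at 76% of the stretch of the path in which the bonds change the electronic energy at B3LYP-D3(BJ)/def2-SVP in the gas phase is 30.6 kcal/mol below the complex of the two partners, with C5-C3 at 1.57 Å (bond order 1.04), S9-C1 at 2.17 Å (0.90).

The point at 76% of that stretch is not the path's end: its energy stands 39.8 kcal/mol above the minimum at the product end of the path. The step has a -70.4 kcal/mol reaction energy in electronic energy between the minima at the two ends of the path at B3LYP-D3(BJ)/def2-SVP in the gas phase. B3LYP-D3(BJ)/def2-SVP puts this step's reaction energy too high: on the same geometries ωB97M-V/def2-TZVP gives -79.9 kcal/mol.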